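The question is which bonds change in `CC(=O)c1ccc([C:2](=[O:9])[CH:10]=[C:7]=[O:3])cc1.CO[C:8]#[CH:1]>>CO[c:8]1[c:7](=[O:3])[cH:10][c:2](-c2ccc(C(C)=O)cc2)[o:9][cH:1]1` and how high the barrier of this step stands. Two bonds have to be made, O9-C1 and C7-C8, and no bond is broken outright; every other change is a change of order. O9-C2 drops to a single bond, and C10-C7 drops to a single bond. C2-C10 rises to a double bond. C1-C8 drops to a double bond. C7-O3 is drawn as a double bond on both sides of the arrow.

Now the structures that carry these changes. In the ketene `CC(=O)c1ccc([C:2](=[O:9])[CH:10]=[C:7]=[O:3])cc1`, C7 is the central carbon of the ketene unit, bonded to O3 and to C10. C10 bears one hydrogen and is joined by a single bond to the carbonyl carbon C2, whose oxygen is O9. C2 also bears an aryl ring, and at the opposite position of that ring stands an acetyl group, which has no bond on the list of changes. The alkyne `[CH:1]#[C:8]OC` has its methoxy group on C8 and one hydrogen on the terminal carbon C1.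

O9, C2, C10 and C7 make a four-atom chain, and the alkyne carbons bridge its two ends: C7 is joined to C8 and O9 to C1, so a ring closes. The ring of the product `CO[c:8]1[cH:1][o:9][c:2](-c2ccc(C(C)=O)cc2)[cH:10][c:7]1=[O:3]` runs O9, C1, C8, C7, C10, C2 and back to O9, six atoms, one of them oxygen. C7 keeps O3 as the ring carbonyl, the methoxy group stands on C8 next to it, and the aryl group stands on C2 next to O9. No hydrogen moves: C1 and C10 each bear one hydrogen in the product as well.

How high is the barrier of this step?

No structure was relaxed in a solvent: each number there rests on single points at the gas-phase geometries and is set against the gas phase; energies are electronic, at B3LYP-D3(BJ)/def2-SVP, the barrier counted from the complex of the two partners; 0.5 kcal/mol or less counts as about the same. The calculation gives a barrier of 22.1 kcal/mol in the gas phase. With the conductor-like model, acetonitrile raises the barrier by 1.7 kcal/mol; toluene raises it by 0.9 kcal/mol. With SMD, acetonitrile raises the barrier by 1.5 kcal/mol; toluene raises it by 0.4 kcal/mol: the second counts as about the same as in the gas phase. For each solvent the two continuum models, the conductor-like one and SMD, give barriers within 0.5 kcal/mol of each other. Charges are IAO charges. The labelled atoms are the ketene atoms C7, C10 and O3, the carbonyl atoms C2 and O9, and the alkyne carbons C1 and C8; at them O9-C1 and C7-C8 form, O9-C2 and C10-C7 drop to single bonds, C2-C10 rises to a double bond, C1-C8 drops to a double bond, and C7-O3 stays drawn as a double bond. At the transition state the labelled atoms bear 0.32 e less charge, signs aside, than at the reactant end of the path. Take 100 steps computed alike whose labelled atoms bear over 0.10 e less charge, signs aside, at the transition state: acetonitrile in the conductor-like model lowers the barrier in 31 of them, leaves it about the same in 35 and raises it in 34; this step is among the 34 with the higher barrier; in SMD acetonitrile raises this step's barrier.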